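`[CH:5]#[N+:2][O-:1].[CH2:3]=[O:6]`

Note to self, start with the drawing: C5 bears one hydrogen, C3 bears two, and nothing but the reacting atoms sits beside them on either carbon in `[CH:5]#[N+:2][O-:1].[CH2:3]=[O:6]>>[CH:5]1=[N:2][O:1][CH2:3][O:6]1`.

The step drawn here, read from left to right, is a 1,3-dipolar cycloaddition of a nitrile oxide to a carbonyl group.

The nitrile oxide is `[CH:5]#[N+:2][O-:1]`: C5 is triple-bonded to N2, which carries the formal plus charge, and N2 is bonded to O1, which carries the formal minus charge. The other molecule is formaldehyde, `[CH2:3]=[O:6]`, with C3 double-bonded to O6. C5-O6 forms, joining the nitrile oxide's carbon to the carbonyl oxygen. O1-C3 forms, joining the nitrile oxide's oxygen to the carbonyl carbon. O6-C3 drops to a single bond, and C5-N2 is drawn double in the product. The product `C1=NOCO1` is a five-membered ring with no formal charges.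

All barriers rest on electronic energies from B3LYP-D3(BJ)/def2-SVP; every structure stays as optimised in the gas phase; a solvent model changes the energy alone; each barrier stands above the separated molecules. In the gas phase this step's barrier is 11.7 kcal/mol; in a conductor-like polarizable continuum model of toluene it is 12.9 kcal/mol; the shift with the change of medium is +1.2 kcal/mol. In the class as counted, 72 steps, eight of ten shifts lie from +1.2 kcal/mol to +1.9 kcal/mol, around a median of +1.5 kcal/mol; this step is one of the counted; it lies at the lower edge of that span. Should a further step of the class come up, add 1.5 kcal/mol to its barrier in the gas phase to estimate the one in the conductor-like model of toluene; the margin on that is 0.4 kcal/mol, the farthest that the span runs from its median; such a margin leaves the continuum model's own error aside. With this step's own numbers the rule reads 11.7 kcal/mol plus 1.5 kcal/mol, or 13.2 kcal/mol; in the conductor-like model of toluene the calculation finds 12.9 kcal/mol, and that leaves 0.3 kcal/mol, inside the margin; with nothing added the gap would be 1.2 kcal/mol.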